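`C/[C-:1]=C(\N)[N+:4](N)(N)[CH3:5]`

At the saddle point the reacting atoms close a ring of four: the carbanion carbon C1, the alkene carbon that joins it to nitrogen, the ammonium nitrogen N4, and the methyl carbon C5. The whole step is `C/[C-:1]=C(\N)[N+:4](N)(N)[CH3:5]>>C[C:1](=C(N)[N:4](N)N)[CH3:5]`.

What do the drawn structures ask of this ring? In `C/[C-:1]=C(\N)[N+:4]([CH3:5])(N)N` the methyl group sits on N4, which carries a positive formal charge and two amino groups. C1 carries the negative formal charge and one methyl group of its own. In `CC(C)=C(N)N(N)N` both formal charges are gone.

Which bonds change? C5-N4 breaks. C5-C1 forms. The methyl group moves from nitrogen to carbon across the alkene carbon between them, and two bonds are all that change.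

Where do the structures come from? The saddle point and the minima on both sides of it were optimised at B3LYP-D3(BJ)/def2-SVP, and every other level named below is evaluated on those structures.

What is the convention for the energies? It is this: unless something else is named, an energy here is an electronic energy at B3LYP-D3(BJ)/def2-SVP in the gas phase, and a barrier is counted from the minimum at the reactant end of the path.

How much of the barrier belongs to the dispersion term? The calculation gives a direct answer: at B3LYP-D3(BJ)/def2-SVP, in electronic energy, the D3(BJ) dispersion term moves the barrier, counted from the minimum at the reactant end of the path, by 0.3 kcal/mol, which counts as about the same.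

What does going over to the next level do to the climb of the methyl group? According to the calculation, in electronic energy in the gas phase, the change from B3LYP-D3(BJ)/def2-SVP to M06-2X/def2-TZVP//B3LYP-D3(BJ)/def2-SVP raises the barrier, counted from the minimum at the reactant end of the path, by 4.8 kcal/mol.

And the remaining level? Here, in electronic energy in the gas phase, the change from B3LYP-D3(BJ)/def2-SVP to ωB97M-V/def2-TZVP//B3LYP-D3(BJ)/def2-SVP raises the barrier, counted from the minimum at the reactant end of the path, by 4.5 kcal/mol.

How high, then, is the barrier itself for the methyl shift, level by level? The calculation finds that, keeping the structures of the saddle point and of the minima on both sides as B3LYP-D3(BJ)/def2-SVP gave them, the barrier in electronic energy above the minimum at the reactant end of the path in the gas phase is 39.8 kcal/mol at B3LYP-D3(BJ)/def2-SVP, 39.6 kcal/mol at B3LYP/def2-SVP, 44.6 kcal/mol at M06-2X/def2-TZVP and 44.4 kcal/mol at ωB97M-V/def2-TZVP.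

What lies at the other end of the path, once C5 is bound to C1? At the level of the geometries the calculation gives a -64.7 kcal/mol reaction energy in electronic energy between the minima at the two ends of the path at B3LYP-D3(BJ)/def2-SVP in the gas phase. With the dispersion term left out it gives a -65.3 kcal/mol reaction energy in electronic energy between the minima at the two ends of the path at B3LYP/def2-SVP//B3LYP-D3(BJ)/def2-SVP in the gas phase. The third level yields a -62.8 kcal/mol reaction energy in electronic energy between the minima at the two ends of the path at M06-2X/def2-TZVP//B3LYP-D3(BJ)/def2-SVP in the gas phase. The fourth yields a -62.4 kcal/mol reaction energy in electronic energy between the minima at the two ends of the path at ωB97M-V/def2-TZVP//B3LYP-D3(BJ)/def2-SVP in the gas phase.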